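Which bonds have to be made and broken in this step, `CC(=O)[N-:2]/[N+:4](C)=[N:1]/C.COC(=O)O[CH:7]=[CH2:6]>>COC(=O)O[C@@H:7]1[N:1](C)[N:4](C)[N:2](C(C)=O)[CH2:6]1`?

The step drawn here, read from left to right, is a 1,3-dipolar cycloaddition of an azimine to an alkene.

Two bonds have to be made, N1-C7 and N2-C6, and none breaks outright. Two drawn double bonds change as well: N1-N4 drops to a single bond, and C7-C6 drops to a single bond.

Now take the two molecules on the left in turn. The azimine is an open chain of three nitrogens, N1, N4 and N2. N1 carries a methyl group and is double-bonded to N4. N4, the middle atom, carries a second methyl group and the formal positive charge. N2 carries an acetyl group and the formal negative charge.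

The other molecule is an alkene with two different ends. C7 carries one hydrogen and the oxygen of a methoxycarbonyloxy group, while C6 is a methylene end with two hydrogens. The two ends of the nitrogen chain differ as well, and the drawing pairs them: the methyl-bearing end meets the oxygen-bearing carbon, and the acetyl-bearing end meets the methylene carbon.

On the right stands a saturated five-membered ring of two carbons and three nitrogens, with no formal charge on any ring atom. N4 now has three single bonds, to its two nitrogen neighbours and its methyl carbon. C7 is drawn as a stereocentre with a defined configuration.

Each barrier stands above the separated molecules; one level serves throughout, B3LYP-D3(BJ)/def2-SVP, and the energies are electronic; nothing was optimised in a solvent model: the gas-phase geometries are kept, and the energy in such a model is computed on them as they are.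

For this step a barrier of 4.0 kcal/mol in the gas phase stands beside one of 7.5 kcal/mol in a conductor-like polarizable continuum model of acetonitrile; the shift with the change of medium is +3.5 kcal/mol.

Across the 203 steps counted in this class, the median shift of the barrier is +4.1 kcal/mol; eight of ten lie between +1.7 kcal/mol and +6.3 kcal/mol; this step, itself counted, lies within that span.

Turning to a further step of this class, add 4.1 kcal/mol to its barrier in the gas phase to estimate the one in the conductor-like model of acetonitrile; the margin on that is 2.4 kcal/mol, the span's greatest distance from the median; the margin tells how well the one medium's barrier can stand in for the other's, nothing on the continuum model's accuracy; with 2.4 kcal/mol of margin on 4.1 kcal/mol, eight cases of ten share the sign of the shift, while its size runs from +1.7 kcal/mol to +6.3 kcal/mol.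

Carried out on this step, the rule gives 4.0 kcal/mol plus 4.1 kcal/mol, that is 8.1 kcal/mol, and the calculation in the conductor-like model of acetonitrile has 7.5 kcal/mol, and that leaves 0.6 kcal/mol, inside the margin; with nothing added the gap would be 3.5 kcal/mol. This step's gas-phase barrier is better taken from ωB97M-V/def2-TZVP, which on the same geometries gives 11.8 kcal/mol.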